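What happens to a four-atom fragmentation when one methyl group on a reacting carbon is swapped for an amino group? Look at the methyl member, `C[C:3](C)([CH2:9]O)[CH2:1][CH:8]=O`, and then at the amino member, `C[C:3](N)([CH2:9]O)[CH2:1][CH:8]=O`. You see the same skeleton in both. C3 carries the hydroxymethyl carbon C9 and the methylene C1, and C1 carries the aldehyde carbon C8. The written reaction of the methyl member is `C[C:3](C)([CH2:9]O)[CH2:1][CH:8]=O>>C[C:3](C)=[CH2:1].O=[CH:8][CH2:9]O`. Read off what must change: C3-C9 breaks, C1-C8 breaks, C9-C8 forms, and C3-C1 rises to a double bond. The reacting atoms form a ring of four atoms at the transition state. Where does the varied group sit? Directly on C3, an atom that gives up a bond.

That leaves you with questions. How high is each barrier? Which bonds at the transition state respond to the swap, and where does the charge go?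

A word on conventions before any energy: barriers are counted from the minimum at the reactant end of the path; unless something else is named they are given in electronic energy, in the gas phase, at ωB97M-V/def2-TZVP//B3LYP-D3(BJ)/def2-SVP. According to the calculation, going from the methyl member to the amino member lowers the barrier in electronic energy above the minimum at the reactant end of the path at ωB97M-V/def2-TZVP//B3LYP-D3(BJ)/def2-SVP in the gas phase by 15.2 kcal/mol, from 80.0 kcal/mol to 64.8 kcal/mol.

Now the transition states, and here too a convention: charges are IAO charges and bond orders are Wiberg bond orders in the IAO basis, at B3LYP-D3(BJ)/def2-SVP. On position along the path, the transition state is central in both members. The varied group stands on C3. What charge does that atom carry? In the optimised structures, the charge on C3 at the transition state of the methyl member, 0.19 e, is more negative than that at the transition state of the amino member, 0.25 e. Its departing neighbour is C9, and there the charge on C9 at the transition state of the amino member, -0.15 e, is more negative than that at the transition state of the methyl member, -0.08 e.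

What stays put between the two members? As computed, the two members are about the same in the C3-C9 distance, the charge on C1 and the charge on C8, all at the transition state.

Turn next to the bond that C9 makes with the aldehyde carbon: C9-C8 at the transition state of the amino member, 2.09 Å, is longer than that bond at the transition state of the methyl member, 1.95 Å. Then the bond between the methylene and the aldehyde carbon: C1-C8 at the transition state of the methyl member, 1.61 Å, is longer than that bond at the transition state of the amino member, 1.55 Å.

How do the bonds stand against each other inside one member? For the methyl member, at the transition state of the methyl member, C3-C9 is further along than C1-C8, and C9-C8 is further along than C1-C8 at the transition state of the methyl member. For the amino member, C3-C9 is further along than C1-C8 at the transition state of the amino member, and C9-C8 is further along than C1-C8 at the transition state of the amino member.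

Where does the step end? At the product side, the reaction energy in electronic energy between the minima at the two ends of the path at ωB97M-V/def2-TZVP//B3LYP-D3(BJ)/def2-SVP in the gas phase for the methyl member, 18.8 kcal/mol, is higher than that for the amino member, 13.7 kcal/mol.

And which distance at the transition state goes with the barrier in this pair?

In this pair the lower barrier in electronic energy above the minimum at the reactant end of the path at ωB97M-V/def2-TZVP//B3LYP-D3(BJ)/def2-SVP in the gas phase goes with the shorter C1-C8 distance at the transition state.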